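Take the structure `C(OC)(=O)[C@H](CC(C)C)N1C[C@]2([O:3][C@@H:4]([C@@H](C1=O)O2)[C:1]([N:6]1[CH2:7]COC[CH2:2]1)=[O:5])C` and begin at its methyl ester. The ester carbonyl hangs on a carbon that also bears an isobutyl group, and that carbon is attached to the nitrogen of a lactam. The source of the energies and structures is the neural network potential OrbMol v2. The lactam ring is six-membered: it holds that nitrogen, a methylene, a quaternary carbon with a methyl group, a ring oxygen, a methine and the lactam carbonyl. The quaternary carbon and the methine are bridgeheads, joined a second way through O3 and C4, which completes a five-membered ring with two oxygens. C4 carries a hydrogen and the carbonyl carbon C1, which holds O5. C1 is bonded to N6, the nitrogen of a morpholine ring. C2 and C7 are the methylene groups on N6, and each leads through a further methylene to the ring oxygen. The motion is a rotation around the carbon-nitrogen bond in a tertiary amide. On one side of this bond stands the bridged cage, on the other the morpholine ring.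

The drawing leaves several questions open. Which ring carbon sits beside O5 at each stage? How do the two groups on N6 pass O5? Does N6 keep its three bonds in one plane? Does the bond about which the motion runs stay unchanged? Does the cage hold still at C4?

C7 and C2 trade places: C7 is on the side of O5 at the start, C2 at the end. At the start the dihedral angle O5-C1-N6-C2 is about -175°, at the saddle point 59°, at the end about -5°. At the start the dihedral angle O5-C1-N6-C7 is about 0°, at the saddle point -68°, at the end about 165°. At the transition state both groups on N6 lean toward O5, one on each face of the carbonyl plane. The sum of the three bond angles at N6 goes from 360° at the start to about 335° in the transition structure and to 359° at the end. At the saddle point C1-N6 stands at 1.43 Å; it is 1.36 Å at the start and 1.36 Å at the end. C1-O5 is 1.21 Å at the start, 1.20 Å in the transition state and 1.22 Å at the end. The potential approximates ωB97M-V/def2-TZVPD. C4-C1 turns as well on the way. The torsion angle O3-C4-C1-O5 runs from about -10° through 2° at the transition state to about 135°.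

The measure is gas-phase electronic energy, from the starting form. The motion requires a climb of 16.9 kcal/mol to the saddle point. The barrier is that of a single initial conformer. The same profile gives a barrier of 13.2 kcal/mol for the way back. The end lies 3.7 kcal/mol above the start. Only one of the two ways over the top was calculated.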